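At the reactant end of the path stand two separate molecules, and the step is drawn with its labels as `C[N-:7][N+:4]#[C:3]C(F)(F)F.OC[C:5]#[CH:9]>>C[n:7]1[n:4][c:3](C(F)(F)F)[cH:9][c:5]1CO`

In the molecule on the left, N7 carries a methyl group and a formal negative charge, N4 is joined to N7 and carries a formal positive charge, and C3 is joined to N4 by a triple bond and carries the trifluoromethyl group. In the second molecule, C9 and C5 share a triple bond; C9 holds the terminal hydrogen, and C5 carries the hydroxymethyl group.

The step drawn here, read from left to right, is a 1,3-dipolar cycloaddition of a nitrile imine to an alkyne.

Two bonds form: C3-C9 and N7-C5. In the drawn product these close a ring of five atoms, N7, N4, C3, C9 and C5, with the methyl group on N7, the trifluoromethyl group on C3, the hydrogen on C9 and the hydroxymethyl group on C5. C3-N4 and C9-C5, triple bonds on the left of the drawing, stand as ring bonds on the right. N4 and N7 stay joined throughout.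

The numbers ahead need two conventions. The setting, unless another is named: electronic energy, B3LYP-D3(BJ)/def2-SVP, the gas phase, with a barrier measured from the complex of the two partners. The bond orders are of Wiberg's kind, in the IAO basis and the charges are IAO charges.

The pairs to watch are C3 with C9 and N7 with C5. At 1% of the stretch of the path in which the bonds change, the electronic energy at B3LYP-D3(BJ)/def2-SVP in the gas phase is 5.8 kcal/mol above the complex of the two partners, with C3-C9 at 2.46 Å (bond order 0.10), N7-C5 at 2.94 Å (0.05).

Where on the path does the transition state lie? The transition state lies at 16% of the stretch of the path in which the bonds change.

How high does it stand? The calculation finds an 8.1 kcal/mol barrier at B3LYP-D3(BJ)/def2-SVP in the gas phase, in electronic energy, above the complex of the two partners and a 12.0 kcal/mol barrier at ωB97M-V/def2-TZVP//B3LYP-D3(BJ)/def2-SVP in the gas phase, in electronic energy, above the complex of the two partners.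

How far have the two forming bonds come at that point? The two forming bonds have made 15% of their change in bond order at the transition state, on average: by that measure (under 40% early, over 60% late) it is early; where it lies on the way, in per cent of the stretch, is another measure.

Do C3-C9 and N7-C5 change together or one after the other? Along the path C3-C9 changes before N7-C5. C3-C9 reaches half of its change at 32% of the stretch of the path in which the bonds change, and N7-C5 reaches half of its change at 64% of that stretch. Along the path the bonds change in one stage.

Once more the pairs to read are C3 with C9 and N7 with C5. At 99% of the stretch of the path in which the bonds change, the electronic energy at B3LYP-D3(BJ)/def2-SVP in the gas phase is 89.7 kcal/mol below the complex of the two partners, with C3-C9 at 1.42 Å (bond order 1.28), N7-C5 at 1.47 Å (1.16).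

At 99% of that stretch the path is not yet at its end: the energy there lies 20.4 kcal/mol above the minimum at the product end of the path. For the step as drawn, the calculation gives a -110.1 kcal/mol reaction energy at B3LYP-D3(BJ)/def2-SVP in the gas phase, in electronic energy, between the minima at the two ends of the path.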